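Notes on `C=C[C:4](=[CH2:8])[NH2:3].C[NH:1][CH:2]=O>>[H]/[N:3]=[C:4](/C=C)[CH2:8][NH:1]C.O=[CH2:2]`. Reading the drawn structures: the reactant `C=C[C:4](=[CH2:8])[NH2:3]` has an amino group on C4, and C4 also carries a vinyl group and the terminal methylene C8. N3 bears H3. The other reactant, `C[NH:1][CH:2]=O`, is a formyl group on a nitrogen: C2 has one hydrogen and a double bond to oxygen, and N1 carries a methyl group and one hydrogen.

The bookkeeping comes next. C2-H3 forms and N1-C8 forms. N3-H3 breaks and N1-C2 breaks. In the drawn product `[H]/[N:3]=[C:4](/C=C)[CH2:8][NH:1]C`, C4-N3 rises to a double bond and C4-C8 drops to a single bond. The other product is `[CH2:2]=O`. The six reacting atoms H3, N3, C4, C8, N1 and C2 make up a six-membered ring at the transition state.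

What would one expect from the structures alone? The forecaster reasoned that the amide carbon-nitrogen bond has stabilisation that must be given up. It thought the formyl carbon a poor taker of a hydride in a neutral system, and it argued that six atoms must line up with scant help from charge separation. The forecaster thought the vinyl group on C4 would offer only slight help. On those reasons it expected a costly climb. The forecaster assumed a late transition state, so the hydrogen should sit close to C2 with its bond to N3 stretched. Counted by bond order, the forecaster judged that N3-H3 would be further along than C2-H3.

Bond orders (Wiberg, IAO basis) and IAO charges are ours, at B3LYP-D3(BJ)/def2-SVP on the geometries of the RGD1 data set. The saddle point and the energies are that set's own: electronic energies at B3LYP-D3/TZVP in the gas phase, each side as the set optimised it, each molecule on its own. The set assigned the saddle point to this reaction with a trained classifier, and it reports no path followed from it at a DFT level.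

The optimised saddle point has lengths of 1.46 Å for C2-H3 and 1.63 Å for N1-C8 and 1.23 Å for N3-H3 and 1.58 Å for N1-C2 at the transition state. For the forming bond to hydrogen, the forecast of 1.35 Å for C2-H3 was 0.11 Å too short, which counts as a hit. The forecast of 1.28 Å for N3-H3 was 0.05 Å too long, which counts as a hit.

How far has each bond come? On the hydrogen transfer: C2-H3 has made 40% of its change in bond order, and N3-H3 has made 42% of its change in bond order. Between those two bonds, the blind forecast that N3-H3 would be further along than C2-H3 at the transition state stays open: the calculation does not settle it. On the nitrogen transfer: N1-C8 has made 76% of its change in bond order at the transition state, and N1-C2 has made 37% of its change in bond order. At the transition state, N1-C8 is further along than N1-C2. At the transition state, N1-C8 is further along than C2-H3. Across all four, the four forming and breaking bonds have made 49% of their change in bond order on average at the transition state, and this is a central transition state. That is earlier than the forecaster assumed, with H3 still nearer N3 than C2.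

The two bonds that only change order show a bond order of 1.33 for C4-N3 at the transition state and a bond order of 1.12 for C4-C8.

Now the energies. The calculation finds a 72.0 kcal/mol barrier above the separate reactants. On that height, the blind forecast of 48.0 kcal/mol for the barrier was 24.0 kcal/mol too low. Comparing the two sides yields a reaction energy that comes to 26.5 kcal/mol. The way back has a reverse barrier of 45.5 kcal/mol above the separate products. A second calculation, at the more reliable ωB97M-V/def2-TZVP//B3LYP-D3(BJ)/def2-SVP and with each molecule at its lowest located minimum, gives this step a forward barrier of 79.9 kcal/mol.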